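`CC(C)/[CH:9]=[S+:4]/[O-:1].FC(F)(F)[C:5]#[CH:7]>>CC(C)[C@H:9]1[S:4][O:1][CH:7]=[C:5]1C(F)(F)F`

`Clc1cccc(/[CH:9]=[S+:4]/[O-:1])c1.FC(F)(F)[C:5]#[CH:7]>>FC(F)(F)[C:5]1=[CH:7][O:1][S:4][C@@H:9]1c1cccc(Cl)c1`

Each of the two reactions drawn here, read from left to right, is a 1,3-dipolar cycloaddition of a sulfine (a thiocarbonyl oxide) to an alkyne.

The isopropyl member and the 3-chlorophenyl member share the alkyne, 3,3,3-trifluoropropyne, whose triple bond C5-C7 carries a trifluoromethyl group on C5 and a hydrogen on C7. They also share the three-atom unit of the sulfine: C9 is doubly bonded to S4, S4 bears a formal positive charge, and O1, singly bonded to S4, bears a formal negative charge. C9 carries one hydrogen and the group that differs. The same changes are drawn in both members. C9-C5 forms and O1-C7 forms, so the two ends of the sulfine unit are joined to the two carbons of the alkyne. C9-S4 drops to a single bond, C5-C7 drops to a double bond, and the formal charges on S4 and O1 disappear. S4-O1 is drawn as a single bond on both sides of the arrow, and no bond is drawn as breaking outright. The one change is the group on C9, an atom that gains a bond: the isopropyl member has an isopropyl group there, bound through its central carbon, and the 3-chlorophenyl member has a benzene ring bound through one ring carbon, with chlorine at the meta position to that carbon. Each product is a five-membered ring of C9, S4, O1, C7 and C5, with a double bond between C5 and C7, the trifluoromethyl group on C5, and the varied group on C9, now a stereocentre with one configuration drawn.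

Either member's barrier starts from the separated molecules; the numbers compared are electronic energies in the gas phase; a gap is called only where it is larger than 1.0 kcal/mol; no structure is optimised anew for either level: the geometries are those of B3LYP-D3(BJ)/def2-SVP.

The isopropyl member's barrier stands at 5.0 kcal/mol and the 3-chlorophenyl member's at 4.5 kcal/mol at B3LYP-D3(BJ)/def2-SVP; the gap, 0.5 kcal/mol, is too close to call.

The isopropyl member comes to a barrier of 16.2 kcal/mol at ωB97M-V/def2-TZVP, the 3-chlorophenyl member to one of 14.6 kcal/mol: the 3-chlorophenyl member has the lower barrier, by 1.6 kcal/mol.

Going from B3LYP-D3(BJ)/def2-SVP to ωB97M-V/def2-TZVP, the barrier of the isopropyl member moves by +11.2 kcal/mol, that of the 3-chlorophenyl member by +10.1 kcal/mol; the gap between the two, counted as the 3-chlorophenyl member's barrier less the isopropyl member's, changes from -0.5 kcal/mol to -1.6 kcal/mol, by 1.1 kcal/mol.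

Across 562 counted pairs of 457 reactions in this class, a barrier's move has a median size of 10.3 kcal/mol, a gap's move one of 0.5 kcal/mol, and eight of ten gaps move by no more than 1.1 kcal/mol; where the gap is called at B3LYP-D3(BJ)/def2-SVP, in 276 pairs, the order holds at ωB97M-V/def2-TZVP in 214, turns in none and is too close to call in 62; the count takes in this pair too.

With a further pair of the class in view, the gap at ωB97M-V/def2-TZVP is estimated as the gap at B3LYP-D3(BJ)/def2-SVP, plus or minus 1.1 kcal/mol in eight cases of ten; a single barrier is another matter: its median move, 10.3 kcal/mol, is at least twice the gap's, 0.5 kcal/mol; none of these numbers says how accurate either level is.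

For this pair the gap's move is 1.1 kcal/mol: within the 1.1 kcal/mol that covers eight cases of ten; and an order that cannot be called at B3LYP-D3(BJ)/def2-SVP is called at ωB97M-V/def2-TZVP: the lower barrier is the 3-chlorophenyl member's.

How often such an estimate holds was counted on some computed cases of the class; for further cases it may hold less often.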